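The reaction as drawn, `C[C:9]#[N+:5][CH2-:1].C/[N:6]=[CH:7]/CC(F)(F)F>>C[C:9]1=[N:5][CH2:1][N:6](C)[C@@H:7]1CC(F)(F)F`, places a methyl group on C9 of one reactant and a methyl group on N6 of the other, and C7 carries one hydrogen and a trifluoroethyl group. As drawn, from left to right, this step is a 1,3-dipolar cycloaddition of a nitrile ylide to an imine. In the ylide, C9 is joined by a triple bond to N5, which bears the formal positive charge, and N5 is joined by a single bond to C1, a methylene end that bears the formal negative charge. In the imine, N6 and C7 are joined by a double bond. The new bond C9-C7 forms between the methyl-bearing carbon of the ylide and the imine carbon, and the new bond C1-N6 forms between the methylene end and the imine nitrogen. C7-N6 drops to a single bond. The product is an uncharged five-membered ring of C9, N5, C1, N6 and C7, with a carbon-nitrogen double bond where the ylide had its triple bond, and C7 is now a stereocentre.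

Barriers from the separated molecules, in electronic energy, in the gas phase, on geometries optimised at B3LYP-D3(BJ)/def2-SVP. +1.8 kcal/mol: by so much this step's barrier moves from B3LYP-D3(BJ)/def2-SVP, 2.8 kcal/mol, to B3LYP-D3(BJ)/def2-TZVP, 4.6 kcal/mol. That move has a median of +1.8 kcal/mol in its class (31 steps computed alike) and runs from +1.3 kcal/mol to +2.7 kcal/mol in eight of ten: this step lies inside that span. For a next step computed alike, put the B3LYP-D3(BJ)/def2-TZVP barrier at the B3LYP-D3(BJ)/def2-SVP barrier plus the class's median, allowance 0.9 kcal/mol: in eight of ten cases or more a counted step stayed within the allowance. By themselves this step's two barriers differ by 1.8 kcal/mol; the sum with the median is 4.6 kcal/mol, 0.0 kcal/mol the distance left: within the allowance. This step is itself among the 31 steps counted.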